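How much of the new ring stands at the transition state of the step `C[C:2]#[N+:8][O-:7].C1CC[C:4](=[S:3])C1>>C[C:2]1=[N:8][O:7][C:4]2(CCCC2)[S:3]1`? As drawn, from left to right, this step is a 1,3-dipolar cycloaddition of a nitrile oxide to a thiocarbonyl group. Partner A is `C[C:2]#[N+:8][O-:7]`, which bears C2, O7 and N8, and partner B is `[S:3]=[C:4]1CCCC1`, which bears S3 and C4.

The drawn structures set out the task. Partner A carries a methyl group on C2, and C2 is triply bonded to N8; N8 bears the formal positive charge and O7 the formal negative one. Partner B has C4 double-bonded to S3, and C4 belongs to a five-membered carbon ring. Two bonds form, C2-S3 and O7-C4, so the atoms C2, N8, O7, C4 and S3 close a new five-membered ring. The carbon ring of partner B stays intact and shares C4 with this new ring. S3-C4 drops to a single bond, and C2-N8, drawn triple in partner A, is drawn double in the product.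

Several questions are open. How long are the two new contacts at the saddle point? How far has each bond order moved? What does each partner pay to reach that shape?

The optimised saddle point has 2.42 Å for C2-S3 and 2.34 Å for O7-C4 at the transition state. The finished ring has C2-S3 measuring 1.78 Å at the product end of the path and O7-C4 measuring 1.44 Å. For the bond orders, the charges are IAO charges and the bond orders are of Wiberg's kind, in the IAO basis, at B3LYP-D3(BJ)/def2-SVP. Here C2-S3 has covered 28% of the way to its product bond order at the transition state, and O7-C4 has covered 24% of the way to its product bond order. On average the two forming bonds stand at 26% of their change in bond order, and the transition state is early. The existing framework of the reacting atoms has a bond order of 2.16 for C2-N8 at the transition state, a bond order of 1.58 for S3-C4 and a bond order of 1.37 for N8-O7. The same structure has a synchronicity of 0.93 at the transition state, and the path runs in one stage.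

Do the reacting atoms change their charges on the way to this point? On partner A, the calculation has O7 with a charge of -0.40 e at the reactant end of the path, and then O7 with a charge of -0.35 e at the transition state. On partner B, it has S3 with a charge of -0.12 e at the reactant end of the path, and then S3 with a charge of -0.11 e at the transition state.

Now the energies. What follows is electronic energy at ωB97M-V/def2-TZVP on geometries from B3LYP-D3(BJ)/def2-SVP in the gas phase, with each barrier counted from the separated molecules, wherever nothing else is named. The shape of the saddle point costs 14.6 kcal/mol of electronic energy to distort partner A into its transition-state shape at B3LYP-D3(BJ)/def2-SVP in the gas phase. On the other side, the cost is 3.0 kcal/mol of electronic energy to distort partner B into its transition-state shape at B3LYP-D3(BJ)/def2-SVP in the gas phase. Against these distortions stands an electronic interaction energy of -17.5 kcal/mol between the two distorted partners at the transition state at B3LYP-D3(BJ)/def2-SVP in the gas phase.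

How high is the barrier? The calculation arrives at a 4.0 kcal/mol barrier at ωB97M-V/def2-TZVP//B3LYP-D3(BJ)/def2-SVP in the gas phase, in electronic energy, above the separated molecules. And where does the step end? The closed ring lies at a -46.1 kcal/mol reaction energy at ωB97M-V/def2-TZVP//B3LYP-D3(BJ)/def2-SVP in the gas phase, in electronic energy, between the separate, relaxed molecules of the two sides.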